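The forecaster could see the structures, the bonds that change, the level and the medium, and it could see no number of the calculation. Nothing about energies, distances or charges was available to it. The reaction in front of it was this: `C[C:1]1=[CH:2][CH2:4][CH:6]=[C:10](c2ccoc2)[CH2:8]1>>C[c:1]1[cH:2][cH:4][cH:6][c:10](-c2ccoc2)[cH:8]1.[H][H]`.

As drawn, from left to right, this step is a loss of dihydrogen from a cyclohexa-1,4-diene to an arene.

What do the structures show? The reactant has a six-membered carbon ring. C1 and C2 share one drawn double bond, and C6 and C10 share the other. C1 bears the methyl group and C10 bears the furyl group. C8 lies between those two substituted carbons, while C4 lies between C2 and C6. C4 and C8 are separated by two ring atoms on either side. H4 sits on C4 and H8 sits on C8. H4-C4 and C8-H8 break, and H4-H8 forms.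

What should the barrier be? The forecaster reasoned that both carbon-hydrogen bonds would stretch in one event as the new bond formed across the ring. It expected the climb to be considerable because two carbon-hydrogen bonds would have to be largely broken before the ring gained its reward. It also expected a cost from bringing two distant hydrogens together and distorting the diene skeleton. The forecaster judged that the methyl and furyl groups would take no part in the bond changes. It reasoned that each group would lower the climb only slightly from that of the parent ring.

What should the saddle point look like? The forecaster pictured the two carbon-hydrogen bonds stretched to a like extent. It expected H4-H8 to be well developed yet still elongated. It expected the transition state to stand in the middle of the path because the breaking bonds would be partly gone and the forming bond partly made.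

How high is the climb? Here the level is ωB97X-D/def2-TZVP//B3LYP-D3(BJ)/def2-SVP in the gas phase, energies are told in electronic energy and a barrier is measured from the reactant at its lowest located minimum, save where something else is named. The whole step carries a reaction energy of 4.1 kcal/mol between the separate, relaxed molecules of the two sides, in electronic energy at ωB97X-D/def2-TZVP//B3LYP-D3(BJ)/def2-SVP in the gas phase. Reaching the saddle point takes a barrier of 52.7 kcal/mol above the reactant at its lowest located minimum, in electronic energy at ωB97X-D/def2-TZVP//B3LYP-D3(BJ)/def2-SVP in the gas phase. The blind forecast of 42.0 kcal/mol for the barrier in electronic energy above the reactant at its lowest located minimum at ωB97X-D/def2-TZVP//B3LYP-D3(BJ)/def2-SVP in the gas phase proved 10.7 kcal/mol too low.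

What are the distances? The two bonds to hydrogen start with an H4-C4 distance of 1.11 Å at the reactant end of the path and a C8-H8 distance of 1.11 Å. Dihydrogen ends with an H4-H8 distance of 0.76 Å at the product end of the path. The optimised saddle point has an H4-H8 distance of 1.03 Å at the transition state. The forecast of 1.04 Å for H4-H8 proved 0.01 Å too long, which counts as a hit. On the ring side, the structure shows a C8-H8 distance of 1.50 Å. The forecast of 1.46 Å for C8-H8 proved 0.04 Å too short, which counts as a hit. H4-C4 at the transition state, 1.51 Å, and C8-H8, 1.50 Å, are about the same.

What kind of path is this? The saddle point has a single imaginary frequency of 1454i cm-1, and the path has a single stage. H4-H8 makes up 47% of the stretching of the three forming and breaking bonds in the imaginary mode, H4-C4 makes up 25% of the stretching of the three forming and breaking bonds in the imaginary mode, and C8-H8 makes up 28% of the stretching of the three forming and breaking bonds in the imaginary mode. Along the path H4-C4 and C8-H8 change together.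

What happens inside the ring? Charges are IAO charges and bond orders are Wiberg bond orders in the IAO basis, at B3LYP-D3(BJ)/def2-SVP. The two drawn double bonds appear at the saddle point with a bond order of 1.66 for C2-C1 at the transition state and a bond order of 1.61 for C10-C6. Around C4 stand a bond order of 1.19 for C4-C2 and a bond order of 1.20 for C4-C6. Around C8 stand a bond order of 1.17 for C1-C8 and a bond order of 1.16 for C8-C10.

What do the departing hydrogens and their carbons carry? H4 has 0.13 e on H4 at the reactant end of the path and 0.03 e on H4 at the transition state. H8 has 0.13 e on H8 at the reactant end of the path and 0.04 e on H8 at the transition state. Their carbons appear in the same way: C4 has -0.24 e on C4 at the reactant end of the path and -0.15 e on C4 at the transition state, and C8 has -0.25 e on C8 at the reactant end of the path and -0.16 e on C8 at the transition state.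

Where on the path does the saddle point stand? The three bonds that form or break appear there with a bond order of 0.43 for H4-H8, a bond order of 0.45 for H4-C4 and a bond order of 0.46 for C8-H8. H4-H8 has made 43% of its change in bond order, H4-C4 has made 52% of its change in bond order, and C8-H8 has made 50% of its change in bond order. At the transition state, H4-C4 and C8-H8 are about equally far along. On average the three forming and breaking bonds stand at 48% of their change in bond order at the transition state. The blind forecast that the transition state would be central holds: the saddle point is central.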